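Question: in the step `N#CC[C:8]#[N+:4][S-:6].C[C:7](c1c(F)c(F)c(F)c(F)c1F)=[O:3]>>C[C@:7]1(c2c(F)c(F)c(F)c(F)c2F)[C:8](CC#N)=[N:4][S:6][O:3]1`, what is each molecule, which bonds are new and which are gone, and what stands at the reacting atoms?

Answer: in the nitrile sulfide `N#CC[C:8]#[N+:4][S-:6]`, C8 carries a cyanomethyl group, a methylene carbon bearing a cyano group, and is triple-bonded to N4. N4 is bonded in turn to the sulfur S6 at the end of the chain; N4 bears a formal positive charge and S6 a formal negative one. In the other reactant, `C[C:7](=[O:3])c1c(F)c(F)c(F)c(F)c1F`, C7 carries a methyl group and a pentafluorophenyl ring, with fluorine on all five free ring carbons, and C7 is double-bonded to O3.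

As drawn, from left to right, this step is a 1,3-dipolar cycloaddition of a nitrile sulfide to a carbonyl group. This way round is one of two ways in which these two partners could add; calculation alone does not settle which way such partners take in an experiment.

One reactant supplies the three-atom chain C8, N4, S6, and the other supplies the two-atom unit C7, O3. The product, `C[C@@:7]1(c2c(F)c(F)c(F)c(F)c2F)[O:3][S:6][N:4]=[C:8]1CC#N`, is a neutral molecule with a five-membered ring that holds one sulfur, one oxygen, one nitrogen and two carbons. Two bonds are new on the product side: C8-C7 forms between the two carbons, and S6-O3 forms between sulfur and oxygen. Neither C8-N4 nor C7-O3 is gone outright. C7-O3 drops to a single bond. C8-N4, triple in the reactant, is a double bond in the product. N4 and S6 carry no formal charge in the product. C7 is a stereocentre there, drawn with one configuration.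

The energies are electronic, in the gas phase; one set of geometries, optimised at B3LYP-D3(BJ)/def2-SVP, serves both levels; by reaction energy is meant the difference between the separate, relaxed molecules of the two sides.

From B3LYP-D3(BJ)/def2-SVP to ωB97M-V/def2-TZVP this step's reaction energy goes from -18.5 kcal/mol to -29.4 kcal/mol; that is a shift of -10.9 kcal/mol.

In this class, with 67 steps counted, the median shift is -8.3 kcal/mol and eight of ten fall between -10.0 kcal/mol and -6.8 kcal/mol; this step, not one of those counted, lies under that span.

As to a further step of the class, the reaction energy at ωB97M-V/def2-TZVP is estimated as the one at B3LYP-D3(BJ)/def2-SVP less 8.3 kcal/mol; 1.7 kcal/mol is the margin, that span's farthest reach from its median; the margin tells how well the one level can stand in for the other in this class, not how accurate either is.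

Worked on this step, -18.5 kcal/mol less 8.3 kcal/mol makes -26.8 kcal/mol; the value computed at ωB97M-V/def2-TZVP is -29.4 kcal/mol; the difference, 2.6 kcal/mol, is outside the margin; taken over unchanged, the value at B3LYP-D3(BJ)/def2-SVP would lie 10.9 kcal/mol from the one at ωB97M-V/def2-TZVP.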